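`N#C[C:3]#[N+:4][O-:6].C/[CH:2]=[CH:8]\CO>>C[C@H:2]1[C:3](C#N)=[N:4][O:6][C@H:8]1CO`

`N#C[C:3]#[N+:4][O-:6].C/[CH:2]=[CH:8]\C#N>>C[C@@H:2]1[C:3](C#N)=[N:4][O:6][C@@H:8]1C#N`

The pair shown is made of two reactions of a single class: from left to right as drawn, a 1,3-dipolar cycloaddition of a nitrile oxide to an alkene each time.

The hydroxymethyl member and the cyano member start from one and the same nitrile oxide, in which C3 bears a cyano group and a triple bond to N4, and N4 is bonded to O6. Its partner on the left-hand side is, in each member, an alkene with a C2-C8 double bond and a methyl group on C2. The right-hand side of each member is a single molecule with a five-membered ring, made up of C2, C3, N4, O6 and C8. This ring holds two bonds that the left-hand side lacks: C3-C2 and O6-C8. The C2-C8 double bond drops to a single bond, and C3-N4, a triple bond on the left-hand side, is a double bond on the right-hand side. The formal charges on N4 and O6 are gone from the right-hand side. The one group changed from one member to the other is the substituent on C8: a hydroxymethyl group in the hydroxymethyl member, a cyano group in the cyano member. On both sides of each reaction this group stands directly on C8, an atom whose bonds change.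

Two reaction energies within 1.0 kcal/mol of each other are too close to call; otherwise the more negative one is named as the lower; gas phase and electronic energy are common to the four reaction energies; a reaction energy is, for both members, the difference between the separate, relaxed molecules of the two sides, left-hand side subtracted from right-hand side; at neither level is a structure relaxed again: reactants and products stand as optimised at B3LYP-D3(BJ)/def2-SVP.

The hydroxymethyl member has a reaction energy of -54.3 kcal/mol at M06-2X/def2-TZVP, the cyano member one of -39.0 kcal/mol; the hydroxymethyl member's reaction energy is the lower of the two, by 15.3 kcal/mol.

For the reaction energy at ωB97M-V/def2-TZVP the calculation returns -58.0 kcal/mol for the hydroxymethyl member and -43.4 kcal/mol for the cyano member: the hydroxymethyl member is lower in reaction energy by 14.6 kcal/mol.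

The difference, the cyano member's reaction energy less the hydroxymethyl member's, is what a formal exchange would cost or give: the cyano member's reaction forwards together with the hydroxymethyl member's backwards.

From M06-2X/def2-TZVP to ωB97M-V/def2-TZVP, -3.7 kcal/mol is the shift of the hydroxymethyl member's reaction energy and -4.4 kcal/mol that of the cyano member's; that takes the difference from +15.3 kcal/mol to +14.6 kcal/mol: a change of 0.7 kcal/mol.

For this class the count runs over 865 pairs, which draw on 961 reactions: the median sizes are 4.3 kcal/mol for the shift of a reaction energy and 0.3 kcal/mol for the change of a difference; in eight pairs out of ten the change stays at 0.7 kcal/mol or less; a lower member is named at M06-2X/def2-TZVP in 595 pairs; at ωB97M-V/def2-TZVP that member stays lower in 561, gives way in none, and the call is too close in 34; this pair was itself counted.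

If a further pair from the class is to be judged, the difference at M06-2X/def2-TZVP serves as the estimate at ωB97M-V/def2-TZVP, to within 0.7 kcal/mol eight times out of ten; in 561 of the 595 ranked pairs the lower member stays the same; single reaction energies are shifted at least twice as much, 4.3 kcal/mol against 0.3 kcal/mol in the median; the accuracy of either level is not what these counts test.

For this pair the rule is off by 0.7 kcal/mol, a miss within the 0.7 kcal/mol that covers eight pairs in ten; and the hydroxymethyl member keeps the lower reaction energy from M06-2X/def2-TZVP to ωB97M-V/def2-TZVP.

How often such an estimate holds was counted on some computed cases of the class; for further cases it may hold less often.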